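Start with what hangs on the atoms that will react. One reactant is the same in all four reactions: `O=C1CC[N+:1](=[CH2:5])[N-:7]1`, a five-membered ring that holds a positive nitrogen, N1, and a negative nitrogen, N7, side by side. N1 carries C5, a bare methylene end joined to it by a double bond. N7 sits right next to the ring carbonyl. Two methylene groups lead from N1 round to the carbonyl carbon, and that carbon closes the ring onto N7.

The other reactant is a terminal alkyne. With the trimethylsilyl group it is `C[Si](C)(C)[C:8]#[CH:6]`, and the other three alkynes are `[CH:6]#[C:8]B(OC)OC`, `[CH:6]#[C:8]c1ccc(F)cc1` and `[CH:6]#[C:8]c1ccc(C(F)(F)F)cc1`. In each of them C6 is the end that keeps its hydrogen, and C8 carries the group that changes. The reaction as drawn for the first of these is `O=C1CC[N+:1](=[CH2:5])[N-:7]1.C[Si](C)(C)[C:8]#[CH:6]>>C[Si](C)(C)[C:8]1=[CH:6][N:7]2C(=O)CC[N:1]2[CH2:5]1`. Two bonds form, C5-C8 and N7-C6. C5-N1 drops to a single bond, and C8-C6 goes from a triple bond to a double bond. The product `C[Si](C)(C)C1=CN2C(=O)CCN2C1` has two five-membered rings that share the bond between the two nitrogens.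

What changes from one member to the next therefore sits directly on C8, the alkyne carbon that C5 has to reach. Nothing changes on the other reactant, and nothing changes on C6 beyond its new bond to N7. The four groups fall into two pairs by the atom they put on C8. The trimethylsilyl group and the dimethoxyboryl group attach through an atom other than carbon: silicon with three methyl groups on it, or boron with two methoxy groups on it. The 4-fluorophenyl group and the 4-(trifluoromethyl)phenyl group both attach through a carbon of a benzene ring. Those two differ only at the para position, straight across the ring from the alkyne, where one has a fluorine and the other a trifluoromethyl group.

Which of these four should react most easily? The forecaster reasoned that the deciding contact would be the filled orbital on N7 reaching into the empty orbital of the alkyne. Any group that pulled that orbital down and put more of it on C6 should then ease the barrier. The forecaster thought that the empty orbital on boron would do this best, and that the dimethoxyboryl member would have the lowest barrier. The two members with a phenyl ring were expected to come next. The forecaster reasoned that conjugation with the ring would bring the empty orbital down and spread it onto C6. The forecaster argued that fluorine would give back part of what its pull took away, and that the trifluoromethyl group would pull harder. The 4-(trifluoromethyl)phenyl member should therefore have the lower barrier of that pair. The trimethylsilyl group was expected to offer no good empty orbital and to push a little electron density into the triple bond. The forecaster judged that its methyl groups would also stand in the way of C5 at C8. That member should have the highest barrier of the four.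

From here on the numbers come from the calculation, and unless something else is named, barriers are counted from the separated molecules and given in electronic energy, in the gas phase, at ωB97M-V/def2-TZVP//B3LYP-D3(BJ)/def2-SVP. On the order of the four barriers in the calculation, the blind forecast that the barriers would rise in the order the dimethoxyboryl member, the 4-(trifluoromethyl)phenyl member, the 4-fluorophenyl member and the trimethylsilyl member does not hold: in rising order of the barrier in electronic energy above the separated molecules at ωB97M-V/def2-TZVP//B3LYP-D3(BJ)/def2-SVP in the gas phase: the dimethoxyboryl member, 6.5 kcal/mol; the trimethylsilyl member, 7.8 kcal/mol; the 4-(trifluoromethyl)phenyl member, 9.8 kcal/mol; the 4-fluorophenyl member, 11.0 kcal/mol. Across the series this comes to a range of 4.5 kcal/mol between the lowest and the highest value of the barrier in electronic energy above the separated molecules at ωB97M-V/def2-TZVP//B3LYP-D3(BJ)/def2-SVP in the gas phase in the series. A second set of barriers comes with a range of 4.4 kcal/mol between the lowest and the highest value of the barrier in electronic energy above the separated molecules at B3LYP-D3(BJ)/def2-SVP in the gas phase in the series.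

Now the reaction energies. In rising order of the reaction energy in electronic energy between the separate, relaxed molecules of the two sides at ωB97M-V/def2-TZVP//B3LYP-D3(BJ)/def2-SVP in the gas phase: the 4-(trifluoromethyl)phenyl member, -59.7 kcal/mol, and the 4-fluorophenyl member, -59.0 kcal/mol, about the same; the dimethoxyboryl member, -56.3 kcal/mol; the trimethylsilyl member, -53.1 kcal/mol. Does the reaction energy go along with the barrier here? Among the four members, in four of the five pairs that differ in both, the lower barrier in electronic energy above the separated molecules at ωB97M-V/def2-TZVP//B3LYP-D3(BJ)/def2-SVP in the gas phase goes with the higher reaction energy between the separate, relaxed molecules of the two sides, in the other one with the lower; in one further pair the barrier differs though the reaction energy does not.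

Next come the distances at the transition state. The optimised structures have 2.24 Å for C5-C8 and 2.16 Å for N7-C6 at the transition state of the trimethylsilyl member and 2.27 Å for C5-C8 and 2.06 Å for N7-C6 at the transition state of the dimethoxyboryl member. Beside these stand 2.25 Å for C5-C8 and 2.13 Å for N7-C6 at the transition state of the 4-fluorophenyl member and 2.29 Å for C5-C8 and 2.09 Å for N7-C6 at the transition state of the 4-(trifluoromethyl)phenyl member. And the N7-C6 distance at the transition state: does it go along with the barrier? Among the four members, in three of the four pairs that differ in both, the lower barrier in electronic energy above the separated molecules at ωB97M-V/def2-TZVP//B3LYP-D3(BJ)/def2-SVP in the gas phase goes with the shorter N7-C6 distance at the transition state, in the other one with the longer; in two further pairs the barrier differs though that distance does not.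

Bond orders come next, and the bond orders are of Wiberg's kind, in the IAO basis, at B3LYP-D3(BJ)/def2-SVP. C5-C8 has covered 32% of the way to its product bond order at the transition state of the trimethylsilyl member, and N7-C6 has covered 28% of the way to its product bond order. C5-C8 and N7-C6 are about equally far along at the transition state of the trimethylsilyl member. The phenyl pair comes next: C5-C8 has covered 30% of the way to its product bond order at the transition state of the 4-fluorophenyl member, and N7-C6 has covered 30% of the way to its product bond order. With the trifluoromethyl group at the para position, C5-C8 has covered 28% of the way to its product bond order at the transition state of the 4-(trifluoromethyl)phenyl member, and N7-C6 has covered 31% of the way to its product bond order. C5-C8 and N7-C6 are about equally far along at the transition state of the 4-fluorophenyl member, and N7-C6 and C5-C8 are about equally far along at the transition state of the 4-(trifluoromethyl)phenyl member. With boron on C8, C5-C8 has covered 30% of the way to its product bond order at the transition state of the dimethoxyboryl member, and N7-C6 has covered 32% of the way to its product bond order. At the transition state of the dimethoxyboryl member, N7-C6 and C5-C8 are about equally far along. As for the place on the path, the transition state is early in all four members.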